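The forecaster in this case saw the structures, the bonds that change, the level, the medium and the question asked; it saw no number of the calculation, neither an energy nor a distance. The structures it saw are these: `c1ccn2c(ncc2C(=O)N[C@H]2C(C)(C)[C@H](Oc3ccc(C#N)[c:2](c3)[Cl:7])C2(C)C)n1.c1c[n-:5]cc1>>c1cc[n:5](-[c:2]2c(ccc(c2)O[C@H]2C(C)([C@@H](C2(C)C)NC(=O)c2cnc3ncccn23)C)C#N)c1.[Cl-:7]`. The drawing shows an attack by an anionic nucleophile on an aromatic carbon that carries a halogen. In the substrate, C2 is a carbon of a benzene ring and bears Cl7, and the neighbouring ring carbon bears the cyano group. The ring also carries an ether oxygen, and this oxygen links it to a cyclobutane that holds the amide nitrogen as well. The pyrrolide has its formal negative charge on N5. C2-N5 forms and C2-Cl7 breaks.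

The forecaster reasoned that the cyano group ortho to C2 could take up the negative charge that builds on the ring as N5 adds. The forecaster judged the pyrrolide a weakly basic anion with a delocalized charge. The forecaster expected a transition state fairly late in bond formation. C2-N5 should be well developed there and should stay longer than in the product. C2-Cl7 should be clearly stretched from its length in the reactant. The forecaster reasoned that the anion would have to give up its stabilizing contact in the reactants and part of its delocalization. That loss should set the height of the barrier.

The calculation can now be taken up, one question after the other. OrbMol v2 (a neural network potential) gave both geometries and energies. Throughout, the zero is the two partners' complex, with gas-phase free energy (1 atm, 298 K, low modes after Grimme), unless said otherwise. For the step as a whole the calculation returns a reaction energy of -52.3 kcal/mol from the first minimum to the last, the products staying together as one complex. The height of the saddle point comes out as a 10.0 kcal/mol barrier. The blind forecast of 21.0 kcal/mol for the barrier turned out 11.0 kcal/mol too high. The barrier belongs to one starting conformer.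

The next question concerns the bonds at the saddle point. GFN2-xTB gave charges and Wiberg bond orders. The calculation assigns a bond order of 0.35 for C2-N5 at the saddle point and a bond order of 0.93 for C2-Cl7. The distances belong to the same structure, which has a C2-N5 separation of 2.02 Å at the saddle point. The guess of 1.85 Å for C2-N5 came out 0.17 Å too short. The other side of the reaction has a C2-N5 separation of 1.41 Å at the product end of the path. On the bond to chlorine, the computed structures show a C2-Cl7 distance of 1.72 Å in the path's first minimum. Beside it stands C2-Cl7 measuring 1.77 Å at the transition state. The forecast of 2.10 Å for C2-Cl7 ended up 0.33 Å too long. The potential approximates ωB97M-V/def2-TZVPD. To agree with DFT on similar steps, the energy of the saddle point was lowered by three tenths of a kcal/mol.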